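Four bonds are in play when `C[C@H:4]1[C@H]2C[O:9][C@@H:5]12` goes to `C[CH2:4][C@@H]1[C-:5]=[O+:9]C1`. C4-C5 breaks, and that is a bond of the three-membered ring. C5-H5 breaks and C4-H5 forms, which means that the hydrogen H5 moves from one carbon to its neighbour. The drawn product also shows that O9-C5 rises to a double bond, with a formal positive charge on O9 and a formal negative charge on C5. With labels the whole change reads `C[C@H:4]1[C@H]2C[O:9][C@H:5]21>>C[CH2:4][C@H]1C[O+:9]=[C-:5]1`. C4 carries the methyl group and ends as the methylene carbon of an ethyl side chain, while C5 stays in the four-membered ring next to O9 and has no hydrogen left. The three reacting atoms, C4, C5 and H5, make up a triangle at the transition state.

What would somebody expect who sees only these drawings? The forecaster read the step as a carbene insertion run backwards and reasoned that such a step should be costly, since two sigma bonds are given up to leave a divalent carbon. Two things were expected to ease the cost: the opening of the small fused rings should give energy back, and the lone pair of the ring oxygen should stabilise the carbene at C5. The forecaster therefore expected a barrier above ordinary pericyclic values and below that of a retro-insertion without these two helps. The step as a whole was expected to cost energy, and from that the forecaster argued that the transition state should be late. The ring bond was expected to be largely broken there, and the hydrogen to be already past the middle of its way to C4.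

Now the calculation, at B3LYP-D3(BJ)/def2-SVP in the gas phase. On the course of the reaction, the path runs in one stage. At the start this level gives C4-C5 measuring 1.50 Å at the reactant end of the path and C5-H5 measuring 1.09 Å. The saddle point shows C4-H5 at 1.36 Å and C5-H5 at 1.32 Å and C4-C5 at 1.95 Å at the transition state. It has a single imaginary frequency of 1131i cm-1. As for what moves in that mode, C4-H5 makes up 58% of the motion in the imaginary mode, and C5-H5 makes up 41% of the motion in the imaginary mode. For the ring bond, C4-C5 makes up 1% of the motion in the imaginary mode.

The bond orders tell how the bonding stands at that point. For the two bonds to the hydrogen, the Wiberg bond order (IAO basis) of C4-H5 at the transition state, 0.41, is smaller than that of C5-H5, 0.51. So the guess that the hydrogen would already be past the middle of its way to C4 does not hold. For the two bonds that are given up, the Wiberg bond order (IAO basis) of C5-H5 at the transition state, 0.51, and that of C4-C5, 0.49, are about the same. The bond to oxygen shows a Wiberg bond order (IAO basis) of 1.12 for O9-C5 at the transition state. The calculation puts all this into one figure, a mean progress of 46% over the three forming and breaking bonds (by Wiberg bond order).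

Then the energies. This level of theory gives a barrier of 54.4 kcal/mol in electronic energy above the minimum at the reactant end of the path, and a reaction energy of 28.8 kcal/mol in electronic energy.

That leaves the guesses, one at a time. On the energy: the forecast of 45.0 kcal/mol for the barrier in electronic energy came out 9.4 kcal/mol too low. On the new bond to the hydrogen: the blind forecast of 1.35 Å for C4-H5 at the transition state came out 0.01 Å too short, which counts as a hit. On the ring bond: the forecast of 2.20 Å for C4-C5 came out 0.25 Å too long. On the look of the saddle point: the blind forecast that the transition state would be late does not hold: this is a central transition state.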